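`O=S(=O)(c1ccccc1)[N:5]=[N+:1]=[N-:6].C[C:2]#[CH:4]`

The forecaster thought of the sulfonyl group on N5 at the first sight of `O=S(=O)(c1ccccc1)[N:5]=[N+:1]=[N-:6].C[C:2]#[CH:4]>>C[c:2]1[n:6][n:1][n:5](S(=O)(=O)c2ccccc2)[cH:4]1`: it reasoned that this group should leave the azide a poor donor and a good acceptor. As drawn, from left to right, this step is a 1,3-dipolar cycloaddition of an azide to an alkyne. Partner A is `[N-:6]=[N+:1]=[N:5]S(=O)(=O)c1ccccc1`, which bears N1, N5 and N6, and partner B is `[CH:4]#[C:2]C`, which bears C2 and C4. Read straight off the drawing, N5 carries the sulfonyl group, N6 is the far end of the nitrogen chain and N1 stands between them. C2 carries the methyl group and C4 carries a hydrogen. Two new bonds form, N5-C4 and N6-C2, and these close a ring of five atoms in the product.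

The forecaster reasoned that the main orbital interaction should run from the alkyne pi system into the empty azide orbital. It expected that orbital to have its largest coefficient on the terminal nitrogen N6. The forecaster expected the methyl group to enrich the alkyne slightly and to put the larger occupied coefficient on C4. The forecaster judged that N6 meeting C2 and N5 meeting C4 would be an imperfect electronic match. It expected N6-C2 to be the shorter of the two bonds at the transition state, driven by the electrophilic N6. It expected N5-C4 to stay longer, since the nitrogen deactivated by the sulfonyl group would have to engage there. The forecaster judged that the transition state would be central overall. For the barrier, the forecaster reasoned that an electron-poor azide should have a lower intrinsic barrier than simple aryl or alkyl azides. It thought an unactivated terminal alkyne would be only a moderate partner. From these two points it reasoned its way to a figure for the climb above the complex of the two partners.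

Now the computed structure. The reacting atoms at the transition state form a ring of five atoms, and that saddle point carries a single imaginary frequency of 430i cm-1. Take the bond from the sulfonyl-bearing nitrogen to the terminal carbon: the optimised structure has N5-C4 at 2.16 Å at the transition state. The forecast of 2.32 Å for N5-C4 proved 0.16 Å too long. At the methyl-bearing carbon the structure shows N6-C2 at 2.21 Å. The forecast of 2.15 Å for N6-C2 proved 0.06 Å too short, which counts as a hit. Set against these, the finished ring has N5-C4 at 1.37 Å at the product end of the path and N6-C2 at 1.37 Å.

Next come the bond orders. The bond orders are of Wiberg's kind, in the IAO basis and the charges are IAO charges, at B3LYP-D3(BJ)/def2-SVP. The two new bonds stand at the saddle point with N5-C4 with a bond order of 0.28 at the transition state and N6-C2 with a bond order of 0.29. Inside the two partners the structure keeps N5-N1 with a bond order of 1.39, N1-N6 with a bond order of 2.17 and C4-C2 with a bond order of 2.53. How far have the new bonds come? N5-C4 has made 23% of its change in bond order, and N6-C2 has made 22% of its change in bond order. On average the two forming bonds stand at 23% of their change in bond order. The blind forecast that the transition state would be central does not hold: this is an early transition state. The step shows a synchronicity of 0.98 at the transition state. Along the whole route, along the path N5-C4 and N6-C2 change together, and the path runs in one stage.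

What remains is the cost of all this. The setting, unless another is named: electronic energy, ωB97M-V/def2-TZVP//B3LYP-D3(BJ)/def2-SVP, the gas phase, with a barrier measured from the complex of the two partners. Over the whole step the calculation gives a -63.4 kcal/mol reaction energy at ωB97M-V/def2-TZVP//B3LYP-D3(BJ)/def2-SVP in the gas phase, in electronic energy, between the minima at the two ends of the path. The climb splits into parts: the 23.3 kcal/mol of electronic energy to distort partner A, the 7.3 kcal/mol of electronic energy to distort partner B and the electronic interaction energy of -15.9 kcal/mol between them add up to the barrier of 14.7 kcal/mol in electronic energy above the separated molecules at B3LYP-D3(BJ)/def2-SVP in the gas phase. The height of the step comes to a 22.5 kcal/mol barrier at ωB97M-V/def2-TZVP//B3LYP-D3(BJ)/def2-SVP in the gas phase, in electronic energy, above the complex of the two partners. The blind forecast of 18.0 kcal/mol for the barrier in electronic energy above the complex of the two partners at ωB97M-V/def2-TZVP//B3LYP-D3(BJ)/def2-SVP in the gas phase proved 4.5 kcal/mol too low.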